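Read the groups on the reacting atoms straight from the drawing of the step: `C[C:8](C[C:1](O)(O)[CH:7]=O)=[O:6]>>C[C@:8]1([O:6][CH:7]=O)C[C:1]1(O)O`. This step is classed by the bonds that change in it: a carbon-carbon bond forms, a carbon-oxygen bond forms, a carbon-carbon bond breaks and a carbon-oxygen double bond becomes a single bond; the other members are steps that start from one molecule, taken from two public data sets and computed anew, that share this pattern. In the steps of one class the same bonds change and the same ones share an atom; the members have at most 10 non-hydrogen atoms.

What is the reactant? It is an open chain of five carbons. C8 is a ketone carbon, double-bonded to O6, with a methyl group on one side and a methylene group on the other. That methylene group links C8 to C1. C1 carries two hydroxyl groups on the one carbon, and its remaining bond goes to C7. C7 is an aldehyde carbon with its own hydrogen and its own doubly bonded oxygen.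

Which bonds change? C1-C7 breaks, which takes the aldehyde carbon off the chain. C7-O6 forms, joining that carbon to the ketone oxygen. C1-C8 forms across the methylene group. C8-O6 drops to a single bond. At the saddle point the reacting atoms C1, C7, O6 and C8 form a ring of four atoms.

What is new in the product, `C[C@:8]1([O:6][CH:7]=O)C[C:1]1(O)O`? It has a three-membered carbon ring made of C1, C8 and the methylene carbon, and a formate ester group attached to C8 through O6. C8 now bears the methyl group and O6, while C7 bears a hydrogen and a doubly bonded oxygen beside O6.

Gas phase, electronic energies, barriers from the minimum at the reactant end of the path; the geometries come from B3LYP-D3(BJ)/def2-SVP. From B3LYP-D3(BJ)/def2-SVP to ωB97M-V/def2-TZVP this step's barrier goes from 72.8 kcal/mol to 72.6 kcal/mol: by -0.2 kcal/mol. Over 119 steps of the class, computed alike, that change has a median of -0.3 kcal/mol; its middle eight tenths run from -3.0 kcal/mol to +3.2 kcal/mol: this step lies inside that span. The class's median move is small, -0.3 kcal/mol, so it is the allowance that counts; the barrier at ωB97M-V/def2-TZVP of a next step computed alike is estimated by its barrier at B3LYP-D3(BJ)/def2-SVP with the class's median added, give or take 3.5 kcal/mol: in the class itself that held for eight of ten or more of the steps. This step's own barriers, 72.8 kcal/mol at B3LYP-D3(BJ)/def2-SVP and 72.6 kcal/mol at ωB97M-V/def2-TZVP, differ by 0.2 kcal/mol; with the median added the sum reads 72.5 kcal/mol and misses by 0.1 kcal/mol: within the allowance. The 119 steps counted include this step.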